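Begin at the reactant end of the path, before any bond has started to change. You have the whole step in one line: `[CH:2]#[N+:6][O-:5].COC(=O)[C:1]#[C:9]C(F)(F)F>>COC(=O)[c:1]1[cH:2][n:6][o:5][c:9]1C(F)(F)F`. As drawn, from left to right, this step is a 1,3-dipolar cycloaddition of a nitrile oxide to an alkyne.

What lies in front of you at this end? Two separate molecules. The nitrile oxide, `[CH:2]#[N+:6][O-:5]`, is a chain of three heavy atoms: C2 carries one hydrogen and a triple bond to N6, and N6 is bonded to O5. N6 bears a formal positive charge and O5 a formal negative charge. Neither N6 nor O5 carries a further group, and the hydrogen on C2 is the one substituent of this molecule.

The alkyne, `COC(=O)[C:1]#[C:9]C(F)(F)F`, has its triple bond between C1 and C9. What sits on those two carbons? C1 carries a methyl ester group, attached through its carbonyl carbon. C9 carries a trifluoromethyl group, and the atom next to C9 is therefore a carbon with three fluorines on it. Neither alkyne carbon has a hydrogen, and the two ends of the triple bond bear different groups.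

Which atom meets which? Read the labels across the arrow. C2 ends up bonded to C1, the carbon with the ester group, and O5 ends up bonded to C9, the carbon with the trifluoromethyl group. Two bonds form, then: C2-C1 and O5-C9. And what becomes of the two triple bonds? Write the product ring with localised bonds and C2-N6 drops to a double bond, and C1-C9 drops to a double bond as well. Nothing is drawn as broken: every pair of atoms linked at the reactant end is still linked in the product.

Now look at the far end of the arrow. The product, `COC(=O)[c:1]1[cH:2][n:6][o:5][c:9]1C(F)(F)F`, holds a ring of five atoms, running C1, C2, N6, O5, C9 and back to C1. The formal charges are gone. C1 has C2, C9 and the carbonyl carbon of the ester group as neighbours, and C9 has C1, O5 and the carbon of the trifluoromethyl group. C2 keeps its hydrogen.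

And between the two ends? At the saddle point the reacting atoms form a ring of five atoms: C1, C2, N6, O5 and C9. How far along the path does that point lie, and where does it stand among its like?

How far a bond has come means the share that it has made of its change in Wiberg bond order between the path's two ends; energies are electronic, at B3LYP-D3(BJ)/def2-SVP, in the gas phase, counted from the complex of the two partners. This step's barrier is 14.0 kcal/mol and its reaction energy -79.9 kcal/mol. At the saddle point C2-C1 measures 2.21 Å (bond order 0.26) and O5-C9 measures 2.35 Å (bond order 0.18). The 118 steps of its class, computed alike, have a median of 18% for how far the two forming bonds have come at the saddle point, and eight of ten lie between 16% and 20%; here it is 18% on the mean: this step lies inside that span. Halved at the median of their reaction energies, -76.2 kcal/mol, these steps show a median of 17% at the saddle points of the more downhill half and of 19% in the other half: in this class the bonds have come less far at the saddle points of the more downhill steps; this step is of the more downhill half. Three classes, computed alike and ordered by their median reaction energies, each with that median and, behind it, the median of how far the bonds have come at its saddle points: this step's class, 118 steps: -76.2 kcal/mol, 18%; a four-electron ring opening of a 2H-oxete, 209 steps: -27.6 kcal/mol, 48%; a [1,5]-sigmatropic shift of a silyl group around a cyclopentadiene ring, 152 steps: +1.4 kcal/mol, 51%.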